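In `CCC[C@@:3]1([C:5](C)=O)[CH:1]=[CH:6][CH:9]=[CH:7]1>>CCC[C:3]1=[CH:7][CH:9]=[CH:6][C@H:1]1[C:5](C)=O`, the reacting ring carbon C3 carries a propyl chain and an acetyl group, attached through its carbonyl carbon C5, while its ring neighbours C1 and C7 each carry one hydrogen. As drawn, from left to right, this step is a [1,5]-sigmatropic shift of an acyl group around a cyclopentadiene ring. The reactant `CCC[C:3]1([C:5](C)=O)[CH:1]=[CH:6][CH:9]=[CH:7]1` is a cyclopentadiene with both substituents on the saturated ring carbon C3, which holds four bonds to carbon and no hydrogen. The ring has five members: C1 and C6 are joined by a double bond, as are C7 and C9, and a single bond joins C6 to C9. C3 closes the ring through its single bonds to C1 and C7. C6 and C9 also carry one hydrogen each. At C5 stand a methyl group and the carbonyl oxygen, and neither belongs to the bonds that change. The bond C5-C3 breaks and the new bond C5-C1 forms, and C5 thereby changes its ring partner from C3 to C1, a direct ring neighbour of C3. The propyl chain stays on C3. In the same step, C3-C7 rises to a double bond and C6-C9 rises to a double bond, while C1-C6 drops to a single bond and C9-C7 drops to a single bond. The product `CCC[C:3]1=[CH:7][CH:9]=[CH:6][C@H:1]1[C:5](C)=O` is again a cyclopentadiene, with new double bonds at C3-C7 and C6-C9; C3 now bears the propyl chain as a doubly bonded ring carbon, and C1 is the saturated ring carbon, bearing the acetyl group and one hydrogen. With four different substituents, C1 is a stereocentre, and the product is drawn with one configuration there. On geometries from B3LYP-D3(BJ)/def2-SVP throughout: electronic energies in the gas phase, with barriers from the reactant at its lowest located minimum. 18.7 kcal/mol at B3LYP/def2-SVP, 18.8 kcal/mol at B3LYP-D3(BJ)/def2-SVP: this step's barrier moves by +0.1 kcal/mol between the two. Its class, 60 steps computed alike, has a median of +0.3 kcal/mol for that change, with eight of ten from -0.4 kcal/mol to +1.2 kcal/mol: this step lies inside that span. The class's median move, +0.3 kcal/mol, is small: what counts on a next step of this class computed alike is the allowance: the barrier at B3LYP/def2-SVP with the median added came within 0.9 kcal/mol of the barrier at B3LYP-D3(BJ)/def2-SVP in eight of ten or more of these steps. Tried on this step: 19.0 kcal/mol expected, 18.8 kcal/mol found at B3LYP-D3(BJ)/def2-SVP: off by 0.2 kcal/mol, inside the allowance.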